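`CC(=O)[C:8]#[N+:1][S-:7].CCC[C:5]#[N:2]`

An acetyl group sits on C8 and a propyl chain on C5 in the reaction as drawn: `CC(=O)[C:8]#[N+:1][S-:7].CCC[C:5]#[N:2]>>CCC[c:5]1[s:7][n:1][c:8](C(C)=O)[n:2]1`. As drawn, from left to right, this step is a 1,3-dipolar cycloaddition of a nitrile sulfide to a nitrile.

The left-hand molecule, `CC(=O)[C:8]#[N+:1][S-:7]`, is a chain of S7, N1 and C8 with the acetyl group at its carbon end. The drawing puts a formal positive charge on N1 and a formal negative charge on S7, with a single bond between S7 and N1 and a triple bond between N1 and C8. S7 has no other neighbour. C8 carries no hydrogen: its two neighbours are N1 and the carbonyl carbon of the acetyl group.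

The other molecule, `CCC[C:5]#[N:2]`, is butyronitrile, and it carries no formal charge. A triple bond joins C5 to N2, and the methylene end of the propyl chain is bonded to C5. N2 has no other neighbour.

Two bonds form between the molecules. C8-N2 is a new bond, from the carbon that bears the acetyl group to the nitrile nitrogen. S7-C5 is a new bond, from the sulfur end of the chain to the nitrile carbon. C8-N1 and N2-C5, each drawn as a triple bond in its reactant, are ring bonds in the product. The acetyl group and the propyl chain are drawn the same on both sides.

The product, `CCC[c:5]1[n:2][c:8](C(C)=O)[n:1][s:7]1`, is a neutral five-membered ring of one sulfur, two nitrogens and two carbons. In it, S7 bears N1 and C5, and N2 bears C8 and C5.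

On geometries from B3LYP-D3(BJ)/def2-SVP throughout: electronic energies in the gas phase, with barriers from the separated molecules. At B3LYP-D3(BJ)/def2-SVP this step's barrier is 2.6 kcal/mol, at ωB97M-V/def2-TZVP 6.2 kcal/mol: a move by +3.6 kcal/mol. Of its class 32 steps are computed alike: for them that move has a median of +3.6 kcal/mol, and eight of ten lie between +2.9 kcal/mol and +4.1 kcal/mol: this step lies inside that span. The barrier at B3LYP-D3(BJ)/def2-SVP with the class's median added came within 0.7 kcal/mol of the barrier at ωB97M-V/def2-TZVP in eight of ten or more of these steps: allow for as much on a next step of the class. On this step itself 2.6 kcal/mol with the median added gives 6.2 kcal/mol, 0.0 kcal/mol from the 6.2 kcal/mol at ωB97M-V/def2-TZVP: within that allowance; without the median added the miss is 3.6 kcal/mol; this step is itself among the 32 steps counted.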